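`CC(=O)[N-:7][N+:6](C)=[CH2:4].N#C[CH:8]=[CH2:5]`

Notes on this step, for later. Acetyl group on N7, methyl group on N6, cyano group on C8: those are the substituents at the reacting atoms in `CC(=O)[N-:7][N+:6](C)=[CH2:4].N#C[CH:8]=[CH2:5]>>CC(=O)[N:7]1[N:6](C)[CH2:4][CH2:5][C@@H:8]1C#N`.

As drawn, from left to right, this step is a 1,3-dipolar cycloaddition of an azomethine imine to an alkene.

The azomethine imine `CC(=O)[N-:7][N+:6](C)=[CH2:4]` has N7, N6 and C4 as its reacting chain. N7 carries the formal minus charge and is bonded to the carbonyl carbon of the acetyl group. N6 carries the formal plus charge and is double-bonded to C4, a methylene carbon. In the alkene `N#C[CH:8]=[CH2:5]`, C5 is the methylene end, double-bonded to C8, and C8 has one hydrogen besides the cyano group.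

Two bonds form: C4-C5 joins the two methylene ends, and N7-C8 joins the acetyl-bearing nitrogen to the cyano-bearing carbon. C4-N6 drops to a single bond, and C5-C8 drops to a single bond.

The product `CC(=O)[N:7]1[N:6](C)[CH2:4][CH2:5][C@@H:8]1C#N` has a new five-membered ring of two nitrogens and three carbons, and no formal charges. C4 and C5 are now ring methylene carbons, N7 and N6 are neutral ring nitrogens, and C8 is a stereocentre, drawn with one configuration.

The two barriers told here count from the separated molecules; in this class two molecules meet at the saddle point; all at B3LYP-D3(BJ)/def2-SVP in the gas phase, the geometries and harmonic frequencies too. This step's numbers are for its exo transition state, which lies above the endo one. At absolute zero the vibrations still hold energy, the zero-point energy; its change up to the saddle point corrects the electronic barrier. In electronic energy the barrier is 2.9 kcal/mol, with zero-point energy 4.2 kcal/mol: this step's correction comes to +1.3 kcal/mol. In the 101 steps counted for this class the median correction is +1.5 kcal/mol, four in five from +1.2 kcal/mol to +1.7 kcal/mol; this step's correction lies inside that range. Adding 1.5 kcal/mol to the electronic barrier of each of these steps gave the one with zero-point energy to within 0.3 kcal/mol in at least four cases in five: the margin to keep. Checked on this step itself: 4.4 kcal/mol from the rule, 4.2 kcal/mol from the calculation, a distance of 0.2 kcal/mol, inside the margin.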